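Begin with the structures as drawn: `C[SiH:3](C)[C@H:8]1[CH:4]=[CH:1][CH:5]=[C:2]1c1ncco1>>C[SiH:3](C)[C@@:2]1(c2ncco2)[CH:8]=[CH:4][CH:1]=[CH:5]1`. The ring on the left has five carbons and two double bonds. Its one saturated carbon, C8, carries a hydrogen and a dimethylsilyl group, and the silicon, Si3, carries a hydrogen of its own. The neighbouring ring carbon, C2, carries an oxazole ring, attached through the carbon between nitrogen and oxygen. On the right, Si3 stands on C2, beside the oxazole ring, and C8 keeps only its hydrogen. Si3-C2 forms and Si3-C8 breaks. C8-C4 and C5-C1 each rise to a double bond, while C2-C5 and C1-C4 each drop to a single bond.

As drawn, from left to right, this step is a [1,5]-sigmatropic shift of a silyl group around a cyclopentadiene ring.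

How high is the saddle point between these two structures? Does that height stay put when the kind of energy changes? And where does the product end lie? A barrier quoted alone tells a careful reader very little until its kind of energy and its starting point are named. What follows is electronic energy at ωB97M-V/def2-TZVP on geometries from B3LYP-D3(BJ)/def2-SVP in the gas phase wherever nothing else is named, with each barrier counted from the reactant at its lowest located minimum. On that footing, the calculation arrives at a barrier of 14.8 kcal/mol in electronic energy above the reactant at its lowest located minimum at ωB97M-V/def2-TZVP//B3LYP-D3(BJ)/def2-SVP in the gas phase.

Bare electronic energy leaves out the vibrations. What happens once zero-point energy comes in? With that term, the computed climb is a barrier of 14.5 kcal/mol in electronic energy with zero-point energy above the reactant at its lowest located minimum at ωB97M-V/def2-TZVP//B3LYP-D3(BJ)/def2-SVP in the gas phase. Going from electronic energy to electronic energy with zero-point energy at B3LYP-D3(BJ)/def2-SVP in the gas phase moves the barrier, counted from the reactant at its lowest located minimum, by 0.3 kcal/mol, which counts as about the same.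

Enthalpy has to be asked about next. The enthalpy of activation is the enthalpy of the saddle point minus that of the reactant, each being the electronic energy with zero-point and thermal energy added. Its value here is a barrier of 14.2 kcal/mol in enthalpy above the reactant at its lowest located minimum at ωB97M-V/def2-TZVP//B3LYP-D3(BJ)/def2-SVP in the gas phase. Going from electronic energy to enthalpy at B3LYP-D3(BJ)/def2-SVP in the gas phase moves the barrier, counted from the reactant at its lowest located minimum, by 0.7 kcal/mol, which counts as about the same.

What of free energy, the kind a rate calls for? With every mode treated as harmonic, the saddle point stands at a barrier of 15.0 kcal/mol in free energy (harmonic, 1 atm) above the reactant at its lowest located minimum at ωB97M-V/def2-TZVP//B3LYP-D3(BJ)/def2-SVP in the gas phase. Going from electronic energy to free energy (harmonic, 1 atm) at B3LYP-D3(BJ)/def2-SVP in the gas phase moves the barrier, counted from the reactant at its lowest located minimum, by 0.2 kcal/mol, which counts as about the same.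

Do the low modes need separate handling? Treated after Grimme, they give a barrier of 15.0 kcal/mol in free energy (low modes after Grimme, 1 atm) above the reactant at its lowest located minimum at ωB97M-V/def2-TZVP//B3LYP-D3(BJ)/def2-SVP in the gas phase.

The standard state is still open. Under the harmonic treatment, the new standard state brings a barrier of 15.0 kcal/mol in free energy (harmonic, 1 M) above the reactant at its lowest located minimum at ωB97M-V/def2-TZVP//B3LYP-D3(BJ)/def2-SVP in the gas phase. With the low modes after Grimme, the same standard state brings a barrier of 15.0 kcal/mol in free energy (low modes after Grimme, 1 M) above the reactant at its lowest located minimum at ωB97M-V/def2-TZVP//B3LYP-D3(BJ)/def2-SVP in the gas phase.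

From where is the climb counted? Every figure so far starts from the reactant at its lowest located minimum. The path also has a minimum at its reactant end, which is a starting point of its own. Counted from there, the calculation has a barrier of 14.8 kcal/mol in electronic energy above the minimum at the reactant end of the path at ωB97M-V/def2-TZVP//B3LYP-D3(BJ)/def2-SVP in the gas phase.

Where does the step lead? The path closes with a reaction energy in electronic energy between the minima at the two ends of the path at ωB97M-V/def2-TZVP//B3LYP-D3(BJ)/def2-SVP in the gas phase that comes to 5.5 kcal/mol. It also carries a reaction energy in electronic energy between the minima at the two ends of the path at B3LYP-D3(BJ)/def2-SVP in the gas phase that comes to 9.0 kcal/mol.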